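`C1CC1[N+:3](=[CH2:9])[O-:1].FC(F)C[C:4]#[CH:6]>>FC(F)C[C:4]1=[CH:6][O:1][N:3](C2CC2)[CH2:9]1`

`COC(=O)C[N+:3](=[CH2:9])[O-:1].FC(F)C[C:4]#[CH:6]>>COC(=O)C[N:3]1[CH2:9][C:4](CC(F)F)=[CH:6][O:1]1`

One class holds both reactions shown: taken from left to right as drawn, either one is a 1,3-dipolar cycloaddition of a nitrone to an alkyne.

The cyclopropyl member carries a cyclopropyl ring on N3 where the (methoxycarbonyl)methyl member carries a (methoxycarbonyl)methyl group, and this is the single change between the two reactions. On the left-hand side of each stand two molecules: a nitrone, with N3 doubly bonded to C9 and singly bonded to O1, a positive formal charge on N3 and a negative one on O1; and a terminal alkyne, whose triple bond C4-C6 has a difluoroethyl chain on C4 and a hydrogen on C6. On the right-hand side of each stands one neutral molecule with a ring of five atoms, in the sequence O1, N3, C9, C4, C6. Two new bonds are present there: C9-C4 forms and O1-C6 forms. The double bond C9-N3 drops to a single bond, and C4-C6 drops from a triple to a double bond. The formal charges on N3 and O1 are gone. On both sides the changed group stands on N3, an atom whose bond to C9 changes. N3 is bonded to C9 and O1, the atoms that carry the new bonds, and C4 and C6 lie further off.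

Reaction energies are ranked with their signs, the more negative being the lower, and not ranked at 1.0 kcal/mol or less apart; for both members the reaction energy is taken between the separate, relaxed molecules of the two sides, right-hand side less left-hand side; the structures of reactants and products were optimised once, at B3LYP-D3(BJ)/def2-SVP, and their harmonic frequencies come from that level too; the reaction energies compared come from the single level B3LYP-D3(BJ)/def2-SVP, for the gas phase; each free energy is that of ideal gases at 1 atm and 298.15 K; a product that is one molecule has less free motion than the two reactants had, and only the free energy counts that loss of entropy. In electronic energy the cyclopropyl member shows a reaction energy of -51.1 kcal/mol, the (methoxycarbonyl)methyl member one of -57.3 kcal/mol; the (methoxycarbonyl)methyl member's reaction energy is the lower of the two, by 6.2 kcal/mol. For the reaction energy in free energy the calculation returns -34.4 kcal/mol for the cyclopropyl member and -37.8 kcal/mol for the (methoxycarbonyl)methyl member, so that the (methoxycarbonyl)methyl member lies 3.4 kcal/mol lower. Subtracting the cyclopropyl member's reaction energy from the (methoxycarbonyl)methyl member's gives the energy of a formal exchange: the (methoxycarbonyl)methyl member's reaction forwards, the cyclopropyl member's backwards. From electronic energy to free energy, +16.7 kcal/mol is the shift of the cyclopropyl member's reaction energy and +19.5 kcal/mol that of the (methoxycarbonyl)methyl member's; the difference reads -6.2 kcal/mol in electronic energy and -3.4 kcal/mol in free energy and so changes by 2.8 kcal/mol. The count for this class covers 299 pairs built from 305 reactions: by size, reaction energies shift by 16.8 kcal/mol in the median and differences change by 0.5 kcal/mol; eight in ten differences change by no more than 1.1 kcal/mol; ranking is possible in electronic energy for 191 pairs: in free energy the ranking comes out the same in 175, opposite in none, too close to call in 16; this pair is part of that count. For a pair of the class that was not counted, estimate the difference in free energy by the one in electronic energy; eight times out of ten the two lie within 1.1 kcal/mol; in 175 of the 191 ranked pairs the lower member stays the same; the 0.5 kcal/mol of a difference compares with 16.8 kcal/mol for a reaction energy on its own: at least double; the counts compare one setting with the other and give no verdict on the harmonic treatment. This pair: a change of 2.8 kcal/mol in the difference, outside the 1.1 kcal/mol that covers eight pairs in ten; in electronic energy as in free energy, the lower reaction energy belongs to the (methoxycarbonyl)methyl member.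

How often such an estimate holds was counted on some computed cases of the class; for further cases it may hold less often.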